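I have one starting molecule and two ways out of it. The whole change, as drawn for one of them, is `CO[C@H:4]1[C:8](=O)[CH:5]=[C:3]1c1cccc(C#N)c1>>CO/[CH:4]=[C:3](/c1cccc(C#N)c1)[CH:5]=[C:8]=O`. The starting structure is `CO[C@H:4]1[C:8](=O)[CH:5]=[C:3]1c1cccc(C#N)c1`. I read it atom by atom. The ring has four atoms. C4 carries a methoxy group and a hydrogen. C8 is the carbonyl carbon, bonded to C4 and C5. C5 carries a hydrogen and is double-bonded to C3. C3 carries the benzene ring with its cyano group, and C3 closes back to C4.

Now the bond changes. C8-C4 breaks. That is the one bond lost outright, and the ring opens with it. C5-C3 drops to a single bond. C3-C4 rises to a double bond. C8-C5 rises to a double bond as well, and C8 keeps its oxygen. The open chain therefore ends in two double bonds in a row, running from C5 through C8 to the oxygen.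

Both paths make these changes. Same atoms, same broken bond. Where is the fork, then? It lies in the new double bond between C3 and C4, which can come out in two forms. One path ends in the E-alkene, `CO/C=C(\C=C=O)c1cccc(C#N)c1`. The other ends in the Z-alkene, `CO/C=C(/C=C=O)c1cccc(C#N)c1`. I call them the E-alkene path and the Z-alkene path.

That leaves me with four questions. How high is each barrier above the shared starting molecule? How far apart do the two barriers stand? What do the two transition states look like side by side? And where do the two products lie?

Energies enter here. What follows is electronic energy at ωB97M-V/def2-TZVP on geometries from B3LYP-D3(BJ)/def2-SVP in the gas phase wherever nothing else is named, with each barrier counted from the reactant at its lowest located minimum. I take both barriers from the common zero. In the calculation, going from the Z-alkene path to the E-alkene path raises the barrier in electronic energy above the reactant at its lowest located minimum at ωB97M-V/def2-TZVP//B3LYP-D3(BJ)/def2-SVP in the gas phase by 11.9 kcal/mol, from 25.1 kcal/mol to 37.0 kcal/mol. I can now state the verdict on the computed paths: the Z-alkene path is favoured over the E-alkene path, of the paths computed.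

Next I turn to the saddle points themselves. By bond order is meant the Wiberg bond order in the IAO basis, by charge the IAO charge, at B3LYP-D3(BJ)/def2-SVP. Where along its path does each one stand? The transition state is central in both paths. And what of the two atoms of the breaking bond, C8 and C4? The two paths are about the same in the charge on C8 and the charge on C4, all at the transition state.

Now I move on to the far end of each path, the two open-chain products. In the computed profiles, the reaction energy in electronic energy between the reactant and the product, each at its lowest located minimum at ωB97M-V/def2-TZVP//B3LYP-D3(BJ)/def2-SVP in the gas phase on the Z-alkene path, 0.0 kcal/mol, is higher than that on the E-alkene path, -2.7 kcal/mol.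

Finally, I return to the two barriers once more. The barrier in electronic energy above the reactant at its lowest located minimum at B3LYP-D3(BJ)/def2-SVP in the gas phase on the E-alkene path, 32.9 kcal/mol, is higher than that on the Z-alkene path, 21.4 kcal/mol.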